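`CC1=C[C@H](O)[C@H]2C[C@](C)(O)CC[C@@H]2[C@@]1(C)[C:2](C)=[O:3].[RuH:4]<-1<-2<-3<-4<-5<-6([O]CC[NH:6]6C)<-[cH]6[c]1([cH]5[cH]4[c]3([cH]62)C)C(C)C`

The organic partner is a methyl ketone, bonded through its carbonyl carbon C2 to a quaternary carbon of two fused rings, and you asked what it costs to put hydrogen on C2-O3 here. The same ring system also carries two hydroxyl groups and a ring alkene, which stay out of the action. Here is the step: `CC1=C[C@H](O)[C@H]2C[C@](C)(O)CC[C@@H]2[C@@]1(C)[C:2](C)=[O:3].[RuH:4]<-1<-2<-3<-4<-5<-6([O]CC[NH:6]6C)<-[cH]6[c]1([cH]5[cH]4[c]3([cH]62)C)C(C)C>>CC1=C[C@H](O)[C@H]2C[C@](C)(O)CC[C@@H]2[C@@]1(C)[C@@H:2](C)[OH:3].[Ru:4]<-1<-2<-3<-4<-56(<-[cH]7[cH]5[c]1([cH]4[cH]3[c]72C(C)C)C)[N:6](CC[O]6)C`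

Arrows in the drawing mark atoms through which ligands lend electrons to the metal, and neighbouring carbons with arrows are held side-on as one unit. The source of both geometries and energies is OrbMol v2, a neural network potential. Now look at the metal side of the drawing. At the start Ru4 carries cymene and an amino alkoxide. Ru4 holds H4, and N6, bonded to Ru4, holds H6 and a methyl group. What happens here is the reduction of a carbonyl group by a ruthenium hydride and the amine bound beside it. The two drawn molecules make up a single complex at the start and at the end. As drawn, C2-H4 and O3-H6 form, and Ru4-H4 and N6-H6 break.

The forecaster saw the structures, the type of step, the method and a remark on the start, and no number. The forecaster judged that the hydride on Ru4 and the proton on N6 sat side by side, ready for a concerted delivery to the carbonyl from outside the metal's inner sphere, with H4 reaching C2 first and H6 lagging slightly. It reasoned that the alkoxide arm, a strong donor, made the hydride electron-rich, and that donation from nitrogen into the vacant metal site eased the step by stabilising the amide left behind. It expected the aliphatic ketone to be somewhat easier to reduce than an aryl ketone, having no conjugation to lose. It judged that the crowded quaternary carbon beside C2, together with the methyl group on N6 and the bulky cymene, pushed the barrier up, and it settled on a modest value counted from a hydrogen-bonded encounter minimum. It reasoned that the new carbon-hydrogen and oxygen-hydrogen bonds roughly paid for the lost carbonyl pi bond and metal hydride, while the unsaturated metal amide cost a little, and it expected a slightly uphill step with the product alcohol still hydrogen-bonded to nitrogen. It expected a saddle point central to slightly early, with Ru4-H4 only modestly stretched.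

Now turn to what the calculation found, starting from the atoms in motion. At the saddle point the hydride lies nearer to carbon than to the metal but still bridges both, and the proton is on the move. C2-H4 is 1.20 Å in the transition state, and Ru4-H4 is 1.93 Å in the transition state. On C2-H4 at the transition state the forecaster gave 1.52 Å, which is 0.32 Å too long. The forecast of 1.74 Å for Ru4-H4 at the saddle ended up 0.19 Å too short. On the proton's side, O3-H6 is 1.33 Å in the transition state, while N6-H6 stands at 1.19 Å at the saddle. At the saddle point O3-C2 stands at 1.34 Å, and at the transition state Ru4-N6 stands at 2.10 Å. At the saddle point the angle Ru4-H4-C2 comes to 147°, and the angle N6-H6-O3 measures 169° in the transition structure. No bond lengths are given for the start and the end, as too few were checked. A stop on the way, at an ion pair in which only the hydride has moved, is not ruled out by this method, and it would mean a second saddle point.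

The energies come next, and they answer your question. OrbMol v2 approximates ωB97M-V/def2-TZVPD; a small network trained at that level on like steps corrected its electronic energies. Zero-point energy is not part of the electronic energies, and a hydrogen moves in this step. Barriers are counted from the starting form, in gas-phase electronic energy. The path passes through a saddle point 13.6 kcal/mol above the start. A single conformer and arrangement of the partners was followed, and a lower one may exist. On the barrier the forecaster named 11.0 kcal/mol, which is 2.6 kcal/mol too low. Counted from the start, the final form is 4.2 kcal/mol higher, which leaves a barrier of 9.4 kcal/mol for the way back. For end minus start the guess stood at 2.0 kcal/mol, 2.2 kcal/mol too low.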